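Start with the groups you can read off the drawing, reactant on the left and product on the right: `C[C:6](=O)[N:7](O)[CH:4]=[C:2]=N>>[H]/N=[C:2]([C:6](C)=O)\[CH:4]=[N:7]\O`. The steps classed with this one are steps that start from one molecule, taken from two public data sets and computed anew; they share one pattern of bonds with it: a carbon-carbon bond forms, a carbon-nitrogen bond breaks, a carbon-nitrogen single bond becomes a double bond and a carbon-carbon double bond becomes a single bond. The class takes in which changing bonds share an atom and leaves out all else in a structure; in size the members go up to 10 non-hydrogen atoms.

What sits on the reacting atoms of the reactant? N7 carries three groups: a hydroxyl group, the acetyl group through its carbonyl carbon C6, and the chain that begins at C4. C6 bears a methyl group and a carbonyl oxygen besides. C4 carries one hydrogen and a double bond to C2. And C2? It has two double bonds, one to C4 and one to a terminal nitrogen that bears one hydrogen. Which bonds change? C6-C2 forms and C6-N7 breaks. C4-N7 rises to a double bond, and C2-C4 drops to a single bond. At the saddle point, C2, C4, N7 and C6 form a ring of four atoms. What is new in the product? C2 now bears the acetyl group beside its double bond to the nitrogen, and C4, with its one hydrogen, is doubly bonded to N7, which bears the hydroxyl group.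

One level throughout, B3LYP-D3(BJ)/def2-SVP, gas phase, geometries and harmonic frequencies included; in this class one molecule passes through the saddle point; each barrier is taken from the minimum at the reactant end of the path. Zero-point energy is what a molecule's vibrations keep at absolute zero; a barrier takes in its change from starting point to saddle point. The electronic barrier of this step, 54.3 kcal/mol, becomes 52.9 kcal/mol with zero-point energy: the correction amounts to -1.4 kcal/mol. Over 194 counted steps of the class: a median correction of -2.3 kcal/mol, -3.1 kcal/mol to -1.6 kcal/mol for four in five; this step's correction lies over that range. With only the electronic barrier of a further step in hand: take off 2.3 kcal/mol, keep 0.8 kcal/mol as margin; at least four of five counted steps lay inside. The rule's answer for this step is 52.0 kcal/mol, the calculated barrier 52.9 kcal/mol; they part by 0.9 kcal/mol: outside the margin.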